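`CC(C)/[CH:9]=[S+:4]/[O-:3].C1CC1[CH:7]=[CH2:8]>>CC(C)[C@H:9]1[S:4][O:3][C@H:7](C2CC2)[CH2:8]1`

`CC(C)/[CH:9]=[S+:4]/[O-:3].CNC(=O)[CH:7]=[CH2:8]>>CNC(=O)[C@@H:7]1[O:3][S:4][C@@H:9](C(C)C)[CH2:8]1`

The two reactions shown share their class: either one, taken from left to right as drawn, is a 1,3-dipolar cycloaddition of a sulfine (a thiocarbonyl oxide) to an alkene.

The cyclopropyl member and the methylcarbamoyl member share one left-hand molecule, the sulfine, in which C9 carries an isopropyl group and a hydrogen and is doubly bonded to S4, with S4 formally positive and bonded to the formally negative O3. The partner in both is a monosubstituted alkene, whose double bond C8-C7 joins the methylene end C8 to the substituted carbon C7. The right-hand side of each reaction is one uncharged molecule, a saturated ring of five atoms in the sequence C9, S4, O3, C7, C8. Two bonds are new there: C9-C8 forms between the isopropyl-bearing carbon and the methylene end, and O3-C7 forms between the oxygen and the substituted carbon. C9-S4 drops to a single bond, as does C8-C7, and the formal charges on S4 and O3 are gone. The one changed group stands on C7: a cyclopropyl group, bonded through a ring carbon, in the cyclopropyl member; a methylcarbamoyl group, bonded through its carbonyl carbon, in the methylcarbamoyl member. On the left-hand side, C7 is an alkene carbon; on the right-hand side, it is the ring carbon bonded to O3. On both sides, then, the group stands on an atom whose bonds change.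

The reaction energies compared come from the single level B3LYP-D3(BJ)/def2-SVP, for the gas phase; lower means further towards the negative; at 1.0 kcal/mol or less apart, two reaction energies are too close to call; both reaction energies are defined alike: the difference between the separate, relaxed molecules of the two sides, with the left-hand side subtracted; neither kind of energy has structures of its own: structures and harmonic frequencies are those of B3LYP-D3(BJ)/def2-SVP; the zero-point-corrected energy of a molecule is its electronic energy together with what its harmonic vibrations hold at absolute zero.

The cyclopropyl member's reaction energy in electronic energy amounts to -45.3 kcal/mol, the methylcarbamoyl member's to -48.9 kcal/mol: a difference of 3.6 kcal/mol, and the methylcarbamoyl member lies lower.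

For the reaction energy in the zero-point-corrected energy the calculation returns -40.4 kcal/mol for the cyclopropyl member and -44.1 kcal/mol for the methylcarbamoyl member, so that the methylcarbamoyl member lies 3.7 kcal/mol lower.

Subtracting the cyclopropyl member's reaction energy from the methylcarbamoyl member's gives the energy of a formal exchange: the methylcarbamoyl member's reaction forwards, the cyclopropyl member's backwards.

The shifts from electronic energy to the zero-point-corrected energy are +4.9 kcal/mol (the cyclopropyl member) and +4.8 kcal/mol (the methylcarbamoyl member); that takes the difference from -3.6 kcal/mol to -3.7 kcal/mol: a change of 0.1 kcal/mol.

For 480 pairs from 376 reactions of the class, 0.2 kcal/mol is the median size of a difference's change, 4.8 kcal/mol that of a reaction energy's shift; in eight pairs out of ten the change is 0.4 kcal/mol or less; ranking is possible in electronic energy for 374 pairs: in the zero-point-corrected energy the ranking comes out the same in 360, opposite in none, too close to call in 14; that count includes this pair.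

If the pair is a new one of this class, the difference in electronic energy serves as the estimate in the zero-point-corrected energy, to within 0.4 kcal/mol eight times out of ten; in 360 of the 374 ranked pairs the lower member stays the same; for a single reaction energy the median shift is 4.8 kcal/mol, two times the difference's 0.2 kcal/mol or more; agreement between the two settings is counted; the accuracy of the harmonic treatment is a separate matter.

In this pair the difference changes by 0.1 kcal/mol, within the rule's 0.4 kcal/mol; and the methylcarbamoyl member keeps the lower reaction energy from electronic energy to the zero-point-corrected energy.

How often such an estimate holds was counted on some computed cases of the class; for further cases it may hold less often.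

A basis as small as def2-SVP describes oxidised sulfur poorly. B3LYP-D3(BJ)/def2-SVP puts the electronic reaction energies too low: on the same geometries ωB97M-V/def2-TZVP gives -36.9 kcal/mol for the cyclopropyl member and -39.3 kcal/mol for the methylcarbamoyl member.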